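Look at the groups on the reacting atoms in `CS[C:5](=[S:6])[O:3][C@H:8](C(F)(F)F)[CH2:9][N+](=O)[O-]>>CS[C:5]([SH:6])=[O:3].O=[N+]([O-])/[CH:9]=[CH:8]\C(F)(F)F`. C8 carries the trifluoromethyl group and is bonded to O3. Next door, C9 carries the nitro group and H9. O3 links C8 to C5, and C5 holds the thiocarbonyl sulfur S6 and a methylthio group.

What has to change? H9-S6 forms, H9-C9 breaks and C8-O3 breaks. C9-C8 rises to a double bond, O3-C5 rises to a double bond and C5-S6 drops to a single bond. At the transition state the reacting atoms form a ring of six atoms. The step drawn here, read from left to right, is a Chugaev elimination.

What should you expect from the structures alone? The forecaster reasoned that the nitro group made H9 markedly acidic. It reasoned that the trifluoromethyl group on C8 resisted positive charge there and penalized the carbon-oxygen cleavage. The forecaster judged that the acidic hydrogen would dominate. For the overall energy, the forecaster expected a gain from trading a weak carbon-sulfur double bond for a strong carbon-oxygen double bond. A new conjugated double bond at the nitro group should add to that gain. The forecaster thought the thiol form of the sulfur product would trim it. The reaction should run moderately downhill.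

So how high is the climb? The setting, unless another is named: electronic energy, ωB97M-V/def2-TZVP//B3LYP-D3(BJ)/def2-SVP, the gas phase, with a barrier measured from the reactant at its lowest located minimum. The calculation places the saddle point at a 47.4 kcal/mol barrier at ωB97M-V/def2-TZVP//B3LYP-D3(BJ)/def2-SVP in the gas phase, in electronic energy, above the reactant at its lowest located minimum. The blind forecast of 30.0 kcal/mol for the barrier in electronic energy above the reactant at its lowest located minimum at ωB97M-V/def2-TZVP//B3LYP-D3(BJ)/def2-SVP in the gas phase came out 17.4 kcal/mol too low.

Now change the kind of energy. Adding the vibrational zero point brings you to a 42.4 kcal/mol barrier at ωB97M-V/def2-TZVP//B3LYP-D3(BJ)/def2-SVP in the gas phase, in electronic energy with zero-point energy, above the reactant at its lowest located minimum. The enthalpy of activation is the enthalpy of the saddle point minus that of the reactant, with zero-point and thermal terms included. Here you find a 42.4 kcal/mol barrier at ωB97M-V/def2-TZVP//B3LYP-D3(BJ)/def2-SVP in the gas phase, in enthalpy, above the reactant at its lowest located minimum. The next entry is a 42.5 kcal/mol barrier at ωB97M-V/def2-TZVP//B3LYP-D3(BJ)/def2-SVP in the gas phase, in free energy (harmonic, 1 atm), above the reactant at its lowest located minimum. And the low modes and the standard state? Both changes together bring a 42.4 kcal/mol barrier at ωB97M-V/def2-TZVP//B3LYP-D3(BJ)/def2-SVP in the gas phase, in free energy (low modes after Grimme, 1 M), above the reactant at its lowest located minimum.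

Next, hold the structures and vary the method. Keeping the structures of the saddle point and of the minima on both sides as B3LYP-D3(BJ)/def2-SVP gave them, the barrier in electronic energy above the reactant at its lowest located minimum in the gas phase is 42.2 kcal/mol at B3LYP-D3(BJ)/def2-SVP, 50.2 kcal/mol at M06-2X/6-31G(d), 43.6 kcal/mol at PBE0-D3(BJ)/def2-SVP, 42.4 kcal/mol at PBE0-D3(BJ)/def2-TZVP and 47.4 kcal/mol at ωB97M-V/def2-TZVP.

What does a surrounding medium do? At B3LYP-D3(BJ)/def2-SVP, in electronic energy, a conductor-like polarizable continuum model of acetonitrile in place of the gas phase lowers the barrier, counted from the reactant at its lowest located minimum, by 1.7 kcal/mol.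

Where does the step lead? The path ends with a reaction energy of 11.9 kcal/mol at ωB97M-V/def2-TZVP//B3LYP-D3(BJ)/def2-SVP in the gas phase, in electronic energy, between the minima at the two ends of the path. The blind forecast of -8.0 kcal/mol for the reaction energy in electronic energy between the separate, relaxed molecules of the two sides at ωB97M-V/def2-TZVP//B3LYP-D3(BJ)/def2-SVP in the gas phase came out 26.7 kcal/mol too low.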